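`C[S:1]C.C1CCC([CH2:9][Br:8])C1`

Sulfur S1 sits between two methyl groups in `CSC`. In `[Br:8][CH2:9]C1CCCC1`, C9 is a methylene end that carries Br8 and is joined to a ring. That ring has five carbon atoms. I write the reaction down as drawn: `C[S:1]C.C1CCC([CH2:9][Br:8])C1>>C[S+:1](C)[CH2:9]C1CCCC1.[Br-:8]`. S1-C9 forms and C9-Br8 breaks. The left side is neutral, and the right side holds a cation and a bromide anion.

As drawn, from left to right, this step is a bimolecular alkylation of a sulfide by an alkyl halide to a sulfonium salt.

I turn to the blind forecast before touching any number. The forecaster reasoned that a primary bromide would leave the approach to C9 open. The forecaster expected the neighbouring ring to push the barrier up. It judged the sulfide a moderate nucleophile and thought a tertiary amine stronger. Both points should make the climb harder. For the whole step, the forecaster reasoned that the new sulfur-carbon bond would be weaker than the carbon-bromine bond it replaced. It expected the positive charge on sulfur to be poorly accommodated. It thought the medium would stabilise the separated ions and partly compensate. The forecaster concluded that the step would run slightly downhill.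

Now I need numbers, and I fix the convention before I quote one. Barriers are counted from the separated molecules; unless something else is named they are given in electronic energy, in a conductor-like polarizable continuum model of acetonitrile, at ωB97M-V/def2-TZVP//B3LYP-D3(BJ)/ma-def2-SVP (with p functions on hydrogen); the geometries were optimised in that medium too.

I commit to the bare electronic number as my starting point. The calculation arrives at a barrier of 18.3 kcal/mol in electronic energy above the separated molecules at ωB97M-V/def2-TZVP//B3LYP-D3(BJ)/ma-def2-SVP (with p functions on hydrogen) in a conductor-like polarizable continuum model of acetonitrile. As to the height of the climb, the blind forecast of 26.0 kcal/mol for the barrier in electronic energy above the separated molecules at ωB97M-V/def2-TZVP//B3LYP-D3(BJ)/ma-def2-SVP (with p functions on hydrogen) in a conductor-like polarizable continuum model of acetonitrile lies 7.7 kcal/mol over the calculated value.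

That is one number for one saddle point, and I still have the other kinds of energy to walk through. Zero-point energy is the vibrational energy that a molecule keeps even in its lowest state. Next on my list stands a barrier of 18.6 kcal/mol in electronic energy with zero-point energy above the separated molecules at ωB97M-V/def2-TZVP//B3LYP-D3(BJ)/ma-def2-SVP (with p functions on hydrogen) in a conductor-like polarizable continuum model of acetonitrile. Enthalpy is the following stop, and there I write down a barrier of 18.6 kcal/mol in enthalpy above the separated molecules at ωB97M-V/def2-TZVP//B3LYP-D3(BJ)/ma-def2-SVP (with p functions on hydrogen) in a conductor-like polarizable continuum model of acetonitrile. Then I reach a barrier of 29.9 kcal/mol in free energy (harmonic, 1 atm) above the separated molecules at ωB97M-V/def2-TZVP//B3LYP-D3(BJ)/ma-def2-SVP (with p functions on hydrogen) in a conductor-like polarizable continuum model of acetonitrile. The treatment of the low modes comes next, and I note a barrier of 30.7 kcal/mol in free energy (low modes after Grimme, 1 atm) above the separated molecules at ωB97M-V/def2-TZVP//B3LYP-D3(BJ)/ma-def2-SVP (with p functions on hydrogen) in a conductor-like polarizable continuum model of acetonitrile. The standard state is my last switch, and it brings me to a barrier of 28.0 kcal/mol in free energy (harmonic, 1 M) above the separated molecules at ωB97M-V/def2-TZVP//B3LYP-D3(BJ)/ma-def2-SVP (with p functions on hydrogen) in a conductor-like polarizable continuum model of acetonitrile. The same switch on the other treatment leaves me with a barrier of 28.8 kcal/mol in free energy (low modes after Grimme, 1 M) above the separated molecules at ωB97M-V/def2-TZVP//B3LYP-D3(BJ)/ma-def2-SVP (with p functions on hydrogen) in a conductor-like polarizable continuum model of acetonitrile.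

That settles the kinds of energy. Now I keep the geometries and change the method. On the geometries optimised at B3LYP-D3(BJ)/ma-def2-SVP (with p functions on hydrogen), the saddle point's and those of the minima on both sides, the barrier in electronic energy above the separated molecules in a conductor-like polarizable continuum model of acetonitrile comes to 11.6 kcal/mol at B3LYP-D3(BJ)/ma-def2-SVP (with p functions on hydrogen), 12.4 kcal/mol at B3LYP-D3(BJ)/def2-TZVP, 18.6 kcal/mol at M06-2X/def2-TZVP and 18.3 kcal/mol at ωB97M-V/def2-TZVP.

The media are my last variable, and I take them one at a time. Going from the gas phase to a conductor-like polarizable continuum model of dichloromethane at B3LYP-D3(BJ)/ma-def2-SVP (with p functions on hydrogen), both on the geometries optimised in a conductor-like polarizable continuum model of acetonitrile, in electronic energy, lowers the barrier, counted from the separated molecules, by 7.3 kcal/mol. Going from the gas phase to a conductor-like polarizable continuum model of acetonitrile at B3LYP-D3(BJ)/ma-def2-SVP (with p functions on hydrogen), both on the geometries optimised in a conductor-like polarizable continuum model of acetonitrile, in electronic energy, lowers the barrier, counted from the separated molecules, by 8.2 kcal/mol. Going from the gas phase to a conductor-like polarizable continuum model of water at B3LYP-D3(BJ)/ma-def2-SVP (with p functions on hydrogen), both on the geometries optimised in a conductor-like polarizable continuum model of acetonitrile, in electronic energy, lowers the barrier, counted from the separated molecules, by 8.4 kcal/mol.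

That leaves the question of where the step leads. The step has a reaction energy in electronic energy between the minima at the two ends of the path at ωB97M-V/def2-TZVP//B3LYP-D3(BJ)/ma-def2-SVP (with p functions on hydrogen) in a conductor-like polarizable continuum model of acetonitrile that comes to -9.3 kcal/mol. The path also has a reaction energy in electronic energy between the minima at the two ends of the path at B3LYP-D3(BJ)/ma-def2-SVP (with p functions on hydrogen) in a conductor-like polarizable continuum model of acetonitrile that comes to -9.4 kcal/mol. The step further has a reaction energy in electronic energy between the separate, relaxed molecules of the two sides at ωB97M-V/def2-TZVP//B3LYP-D3(BJ)/ma-def2-SVP (with p functions on hydrogen) in a conductor-like polarizable continuum model of acetonitrile that comes to -8.7 kcal/mol. The blind forecast of -3.0 kcal/mol for the reaction energy in electronic energy between the separate, relaxed molecules of the two sides at ωB97M-V/def2-TZVP//B3LYP-D3(BJ)/ma-def2-SVP (with p functions on hydrogen) in a conductor-like polarizable continuum model of acetonitrile lies 5.7 kcal/mol over the calculated value.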